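What the forecaster could see were the drawn structures, the bonds that change, the level and the medium; what it could not see was any number of the calculation. The step as drawn is `[H]/N=[C:1](\C)[CH2:4][CH2:9][O:5]O>>[CH2:9]=[CH2:4].[H]/N=[C:1](\C)[O:5]O`. In `[H]/N=[C:1](\C)[CH2:4][CH2:9][O:5]O` the imine carbon C1 bears a methyl group and a two-carbon chain, C4 then C9, and C9 carries O5, the inner oxygen of the hydroperoxide group. C1-O5 forms, C4-C1 and C9-O5 break, and C9-C4 rises to a double bond. This leaves `[CH2:9]=[CH2:4]` and `[H]/N=[C:1](\C)[O:5]O`. At the transition state the reacting atoms C1, C4, C9 and O5 form a ring of four atoms.

From these structures the forecaster reasoned that O5 would swing back onto C1 while C4-C1 and C9-O5 would break in the same motion. It thought the overlap in such a four-membered array would be poor. The forecaster argued that two sigma bonds would have to be largely broken before the new bonds give much back. The imine group and the methyl on C1 were expected to help a little. The forecaster concluded that such help could not turn a four-centre process into one with a low barrier. The forecaster expected both breaking bonds to be stretched yet not severed. The forecaster reasoned that C4-C1 would stretch somewhat more than C9-O5 on the mistaken premise that it would be the weaker donor of electrons into the forming bond; a C-C sigma bond is in fact a better donor than a C-O sigma bond. The forecaster judged that bond breaking and bond making would be roughly balanced, and that the transition state should therefore sit centrally along the path.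

The energy comes first, and what follows is electronic energy at M06-2X/def2-TZVP on geometries from B3LYP-D3(BJ)/def2-SVP in the gas phase wherever nothing else is named, with each barrier counted from the minimum at the reactant end of the path. For this step the calculation arrives at a barrier in electronic energy above the minimum at the reactant end of the path at M06-2X/def2-TZVP//B3LYP-D3(BJ)/def2-SVP in the gas phase that comes to 80.3 kcal/mol. The blind forecast of 62.0 kcal/mol for the barrier in electronic energy above the minimum at the reactant end of the path at M06-2X/def2-TZVP//B3LYP-D3(BJ)/def2-SVP in the gas phase came out 18.3 kcal/mol too low. The same path carries a reaction energy of 14.0 kcal/mol in electronic energy between the minima at the two ends of the path at M06-2X/def2-TZVP//B3LYP-D3(BJ)/def2-SVP in the gas phase.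

Geometry is the next question, and the optimised structure has a single imaginary frequency of 740i cm-1. The link between the chain and the imine carbon is traced from C4-C1 measuring 1.51 Å at the reactant end of the path to C4-C1 measuring 1.91 Å at the transition state. The forecast of 2.15 Å for C4-C1 came out 0.24 Å too long. At the oxygen end of the chain the calculation has C9-O5 measuring 1.41 Å at the reactant end of the path and then C9-O5 measuring 1.89 Å at the transition state. The forecast of 2.05 Å for C9-O5 came out 0.16 Å too long. The guess that C4-C1 would stretch more than C9-O5 did not hold, as C9-O5 lengthens more between the reactant end and the transition state. The new bond appears as C1-O5 measuring 1.59 Å, and then as C1-O5 measuring 1.35 Å at the product end of the path.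

How far has each bond come? Charges are IAO charges and bond orders are Wiberg bond orders in the IAO basis, at B3LYP-D3(BJ)/def2-SVP. The three bonds that form or break carry a bond order of 0.70 for C1-O5 at the transition state, a bond order of 0.52 for C4-C1 and a bond order of 0.41 for C9-O5. The link between the two methylene carbons has a bond order of 1.30 for C9-C4. Of the two breaking bonds, the bond order of C9-O5 at the transition state, 0.41, is smaller than that of C4-C1, 0.52. The imine carbon shows a charge of 0.21 e on C1 at the reactant end of the path and then a charge of 0.34 e on C1 at the transition state. The inner oxygen shows a charge of -0.23 e on O5 at the reactant end of the path and then a charge of -0.18 e on O5 at the transition state. The motion along the path divides as well: C4-C1 makes up 48% of the stretching of the three forming and breaking bonds in the imaginary mode, C9-O5 makes up 34% of the stretching of the three forming and breaking bonds in the imaginary mode, and C1-O5 makes up 17% of the stretching of the three forming and breaking bonds in the imaginary mode. Measured in bond order, C1-O5 has covered 64% of the way to its product bond order at the transition state, C4-C1 has covered 48% of the way to its product bond order, and C9-O5 has covered 59% of the way to its product bond order. C1-O5 is further along than C4-C1 at the transition state. On average the three forming and breaking bonds stand at 57% of their change in bond order at the transition state, and the step has a synchronicity of 0.92 at the transition state. The blind forecast that the transition state would be central holds: the transition state is central.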